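Which number deserves the name barrier for the step `Fc1ccccc1[C:8]#[N+:5][O-:6].CO[C:7]#[CH:9]>>CO[c:7]1[o:6][n:5][c:8](-c2ccccc2F)[cH:9]1`, and how far apart do its possible values lie?

As drawn, C8 carries the fluorophenyl ring and is triply bonded to N5. N5 bears the formal positive charge and is joined to O6, which bears the formal negative charge. On the other partner, C7 carries the methoxy group and C9 carries one hydrogen, and C7 and C9 share a triple bond. Two new bonds form, C8-C9 and O6-C7, and the product ring holds five atoms: O6, N5, C8, C9 and C7.

The step drawn here, read from left to right, is a 1,3-dipolar cycloaddition of a nitrile oxide to an alkyne.

The forecaster reasoned that the methoxy group would push electron density onto C9. It reasoned that C8 would be the electrophilic end of the dipole. It expected this matched polar pairing to lower the barrier below that of unactivated partners. It judged the loss of some conjugation between the aryl ring and the dipole to be the only penalty. For the reaction energy, the forecaster reasoned that the conversion of two pi bonds into two new bonds of the product ring would be the main term. It expected conjugation between the aryl ring and the new ring to add a further gain.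

For the numbers that follow, energies are given in electronic energy at ωB97M-V/def2-TZVP//B3LYP-D3(BJ)/def2-SVP in the gas phase and a barrier is counted from the separated molecules, unless something else is named. The calculation gives a barrier of 13.4 kcal/mol above the separated molecules, in electronic energy at ωB97M-V/def2-TZVP//B3LYP-D3(BJ)/def2-SVP in the gas phase. The blind forecast of 11.0 kcal/mol for the barrier in electronic energy above the separated molecules at ωB97M-V/def2-TZVP//B3LYP-D3(BJ)/def2-SVP in the gas phase proved 2.4 kcal/mol too low.

Zero-point energy is the first term to enter: going from electronic energy to electronic energy with zero-point energy at B3LYP-D3(BJ)/def2-SVP in the gas phase moves the barrier, counted from the separated molecules, by 0.3 kcal/mol: the two values count as about the same. Enthalpy is the next, and the step then has a barrier of 13.5 kcal/mol above the separated molecules, in enthalpy at ωB97M-V/def2-TZVP//B3LYP-D3(BJ)/def2-SVP in the gas phase. Free energy follows, with a barrier of 25.3 kcal/mol above the separated molecules, in free energy (harmonic, 1 atm) at ωB97M-V/def2-TZVP//B3LYP-D3(BJ)/def2-SVP in the gas phase. Going from electronic energy to free energy (harmonic, 1 atm) at B3LYP-D3(BJ)/def2-SVP in the gas phase raises the barrier, counted from the separated molecules, by 11.9 kcal/mol. The low modes are the next choice: going from electronic energy to free energy (low modes after Grimme, 1 atm) at B3LYP-D3(BJ)/def2-SVP in the gas phase raises the barrier, counted from the separated molecules, by 12.9 kcal/mol.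

The standard state of a free energy for dissolved species fixes a reference concentration for each of them, in place of the reference pressure of a gas. On that footing the step has a barrier of 23.4 kcal/mol above the separated molecules, in free energy (harmonic, 1 M) at ωB97M-V/def2-TZVP//B3LYP-D3(BJ)/def2-SVP in the gas phase. Its low-mode counterpart is a barrier of 24.4 kcal/mol above the separated molecules, in free energy (low modes after Grimme, 1 M) at ωB97M-V/def2-TZVP//B3LYP-D3(BJ)/def2-SVP in the gas phase.

The remaining choice is the starting point of the count, which can also be the complex that the two partners form at the reactant end of the path. Counted from the complex of the two partners the barrier in electronic energy at B3LYP-D3(BJ)/def2-SVP in the gas phase is 7.0 kcal/mol higher than counted from the separated molecules. The depth of the complex is no sharp number here: in a double-zeta basis close partners borrow each other's basis functions, and that lowers both the complex and the transition state by a few kcal/mol against the separated molecules. On this count the step has a barrier of 18.6 kcal/mol above the complex of the two partners, in electronic energy at ωB97M-V/def2-TZVP//B3LYP-D3(BJ)/def2-SVP in the gas phase. The free energy from that zero is a barrier of 20.4 kcal/mol above the complex of the two partners, in free energy (harmonic, 1 atm) at ωB97M-V/def2-TZVP//B3LYP-D3(BJ)/def2-SVP in the gas phase.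

The last question is where the step leads. The path ends with a reaction energy that comes to -87.7 kcal/mol between the minima at the two ends of the path, in electronic energy at ωB97M-V/def2-TZVP//B3LYP-D3(BJ)/def2-SVP in the gas phase. The separated species show a reaction energy that comes to -95.3 kcal/mol between the separate, relaxed molecules of the two sides, in electronic energy at ωB97M-V/def2-TZVP//B3LYP-D3(BJ)/def2-SVP in the gas phase. The blind forecast of -70.0 kcal/mol for the reaction energy in electronic energy between the separate, relaxed molecules of the two sides at ωB97M-V/def2-TZVP//B3LYP-D3(BJ)/def2-SVP in the gas phase proved 25.3 kcal/mol too high.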